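The pyrone `O=c1o[cH:9][cH:8][cH:7][cH:2]1` has its ring oxygen on C9 and its lactone carbonyl carbon on C2, while the unsaturated aldehyde `CC/[CH:6]=[CH:4]/C=O` carries the aldehyde group on C4 and the ethyl group on C6. The pyrone is a six-membered ring that holds one oxygen and a carbonyl group. The step as drawn is `O=c1o[cH:9][cH:8][cH:7][cH:2]1.CC/[CH:6]=[CH:4]/C=O>>CC[C@H:6]1[C@H:9]2OC(=O)[C@H:2]([CH:7]=[CH:8]2)[C@@H:4]1C=O`. The step drawn here, read from left to right, is a Diels-Alder reaction of a 2-pyrone with an alkene. Two new bonds form, C2-C4 and C9-C6. C4-C6 drops to a single bond, C2-C7 and C8-C9 drop to single bonds, and C7-C8 rises to a double bond. The lactone bridge stays in place and joins C9 to C2 in the bicyclic product.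

From these structures the forecaster reasoned that the ring oxygen would donate into the ring and make C9 the electron-rich end of the diene, but this was a mistake: that donation makes C2 the electron-rich end. It reasoned, again mistakenly, that the carbonyl next to C2 would leave that carbon the less nucleophilic end, when in fact that carbonyl makes C9 the electrophilic end. The forecaster argued that the aldehyde would withdraw from C4 and would make the remote carbon C6 the electrophilic site. On the forecaster's premises, C9-C6 should therefore be the more advanced bond at the saddle point and C2-C4 should lag. The forecaster reasoned that an s-cis aldehyde would accept density as C9-C6 builds. The forecaster judged that delocalisation with the lactone would make the pyrone a demanding diene. It thought that the unsaturated aldehyde would be a modest acceptor. The height of the barrier should follow from these two factors. Both bonds should be partly made at the saddle point, and the forecaster concluded that this point would be central. The forecaster pictured no intermediate and one concerted stage.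

Unless the sentence names something else, read every energy as electronic energy at B3LYP-D3(BJ)/def2-SVP in the gas phase and every barrier as measured from the complex of the two partners. The charges are IAO charges and the bond orders are of Wiberg's kind, in the IAO basis. Take the atoms C9 and C6: the point at 26% of the stretch of the path in which the bonds change has an electronic energy at B3LYP-D3(BJ)/def2-SVP in the gas phase of 17.0 kcal/mol above the complex of the two partners, with 2.59 Å for C2-C4 (bond order 0.12), 2.26 Å for C9-C6 (0.22).

Where does the transition state lie? The transition state is reached at 43% of the stretch of the path in which the bonds change. The blind forecast that the transition state would be central does not hold: judged by how far the bond changes have come, the transition state is early.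

How high is the saddle point? The calculation arrives at a 23.3 kcal/mol barrier at ωB97M-V/def2-TZVP//B3LYP-D3(BJ)/def2-SVP in the gas phase, in electronic energy, above the complex of the two partners. The path itself carries a 21.2 kcal/mol barrier at B3LYP-D3(BJ)/def2-SVP in the gas phase, in electronic energy, above the complex of the two partners. The blind forecast of 22.0 kcal/mol for the barrier in electronic energy above the complex of the two partners at B3LYP-D3(BJ)/def2-SVP in the gas phase lies 0.8 kcal/mol over the calculated value and counts as a hit.

Do the bonds change together or one after the other? C9-C6 reaches half of its change at 43% of the stretch of the path in which the bonds change, and C2-C4 reaches half of its change at 61% of that stretch. Concerning the sequence, the blind forecast that C9-C6 would change before C2-C4 along the path holds: along the path C9-C6 changes before C2-C4. The forecast that the path would run in one stage holds: along the path the bonds change in one stage.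

Now to C2 and C4: the point at 50% of the stretch of the path in which the bonds change has an electronic energy at B3LYP-D3(BJ)/def2-SVP in the gas phase of 20.2 kcal/mol above the complex of the two partners, with 2.39 Å for C2-C4 (bond order 0.35), 1.89 Å for C9-C6 (0.62). From the point at 50% of that stretch the energy has 34.9 kcal/mol yet to fall to the minimum at the product end of the path. The step has a reaction energy of -14.7 kcal/mol at B3LYP-D3(BJ)/def2-SVP in the gas phase, in electronic energy, between the minima at the two ends of the path. For steps of this kind the more reliable ωB97M-V/def2-TZVP puts the reaction energy about 7 kcal/mol lower than B3LYP-D3(BJ)/def2-SVP does, which would make it about -22 kcal/mol for this step.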